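How high is the barrier of this step at each level of theory, and by how much does each value differ from the one at the level of the geometry?

In `CC(=O)[C:9]([CH:5]=[CH2:7])=[CH2:6].c1coc(C[CH:3]=[O:1])c1>>CC(=O)[C:9]1=[CH:5][CH2:7][O:1][C@H:3](Cc2ccco2)[CH2:6]1`, the acetyl group sits on C9, which is double-bonded to the methylene end C6 and also bears the vinyl group of C5 and C7. On the other molecule, the aldehyde carbon C3 is double-bonded to O1 and carries a methylene link to a furan ring. C6-C3 and C7-O1 are the two bonds that form. C3-O1 drops to a single bond, C6-C9 drops to a single bond, C5-C7 drops to a single bond, and C9-C5 rises to a double bond. C9, C5, C7, O1, C3 and C6 make up the six-membered ring of the product. The step drawn here, read from left to right, is a hetero-Diels-Alder reaction of a diene with a heterodienophile.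

The saddle point and the minima on both sides were optimised at B3LYP-D3(BJ)/def2-SVP, and every other level here is a single point on those geometries. The optimised saddle point has the reacting atoms in a ring of six atoms, and its shape is exo. How high is the barrier at the geometry's own level? What do the five single points give for these structures? The setting, unless another is named: electronic energy, B3LYP-D3(BJ)/def2-SVP, the gas phase, with a barrier measured from the separated molecules.

The geometry's own level yields a barrier that comes to 16.1 kcal/mol above the separated molecules, in electronic energy at B3LYP-D3(BJ)/def2-SVP in the gas phase. The first single point delivers a barrier that comes to 25.1 kcal/mol above the separated molecules, in electronic energy at B3LYP/def2-SVP//B3LYP-D3(BJ)/def2-SVP in the gas phase. The second brings a barrier that comes to 14.3 kcal/mol above the separated molecules, in electronic energy at PBE0-D3(BJ)/def2-SVP//B3LYP-D3(BJ)/def2-SVP in the gas phase. The third brings a barrier that comes to 16.6 kcal/mol above the separated molecules, in electronic energy at PBE0-D3(BJ)/def2-TZVP//B3LYP-D3(BJ)/def2-SVP in the gas phase. Then comes the fourth, with a barrier that comes to 20.5 kcal/mol above the separated molecules, in electronic energy at M06-2X/6-311+G(d,p)//B3LYP-D3(BJ)/def2-SVP in the gas phase. The fifth closes the series with a barrier that comes to 22.5 kcal/mol above the separated molecules, in electronic energy at ωB97X-D/def2-TZVP//B3LYP-D3(BJ)/def2-SVP in the gas phase.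

What energy does the whole step release or cost? The geometry's own level returns a -33.1 kcal/mol reaction energy between the separate, relaxed molecules of the two sides, in electronic energy at B3LYP-D3(BJ)/def2-SVP in the gas phase. The first single point returns a -26.6 kcal/mol reaction energy between the separate, relaxed molecules of the two sides, in electronic energy at B3LYP/def2-SVP//B3LYP-D3(BJ)/def2-SVP in the gas phase. The second has a -41.9 kcal/mol reaction energy between the separate, relaxed molecules of the two sides, in electronic energy at PBE0-D3(BJ)/def2-SVP//B3LYP-D3(BJ)/def2-SVP in the gas phase. The third has a -37.4 kcal/mol reaction energy between the separate, relaxed molecules of the two sides, in electronic energy at PBE0-D3(BJ)/def2-TZVP//B3LYP-D3(BJ)/def2-SVP in the gas phase. The fourth stands at a -34.8 kcal/mol reaction energy between the separate, relaxed molecules of the two sides, in electronic energy at M06-2X/6-311+G(d,p)//B3LYP-D3(BJ)/def2-SVP in the gas phase. The fifth stands at a -33.2 kcal/mol reaction energy between the separate, relaxed molecules of the two sides, in electronic energy at ωB97X-D/def2-TZVP//B3LYP-D3(BJ)/def2-SVP in the gas phase.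

By how much does each barrier differ from the value at the geometry's own level? For the first single point, in electronic energy in the gas phase, the change from B3LYP-D3(BJ)/def2-SVP to B3LYP/def2-SVP//B3LYP-D3(BJ)/def2-SVP raises the barrier, counted from the separated molecules, by 9.0 kcal/mol. For the second, in electronic energy in the gas phase, the change from B3LYP-D3(BJ)/def2-SVP to PBE0-D3(BJ)/def2-SVP//B3LYP-D3(BJ)/def2-SVP lowers the barrier, counted from the separated molecules, by 1.8 kcal/mol. For the third, in electronic energy in the gas phase, the change from B3LYP-D3(BJ)/def2-SVP to PBE0-D3(BJ)/def2-TZVP//B3LYP-D3(BJ)/def2-SVP moves the barrier, counted from the separated molecules, by 0.5 kcal/mol: the two values count as about the same. For the fourth, in electronic energy in the gas phase, the change from B3LYP-D3(BJ)/def2-SVP to M06-2X/6-311+G(d,p)//B3LYP-D3(BJ)/def2-SVP raises the barrier, counted from the separated molecules, by 4.4 kcal/mol. For the fifth, in electronic energy in the gas phase, the change from B3LYP-D3(BJ)/def2-SVP to ωB97X-D/def2-TZVP//B3LYP-D3(BJ)/def2-SVP raises the barrier, counted from the separated molecules, by 6.4 kcal/mol.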